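`CCC[C:9]#[N+:7][S-:4].C[C:6](C=O)=[CH2:2]>>CCC[C:9]1=[N:7][S:4][C@@:6](C)(C=O)[CH2:2]1`

`COC(=O)C[C:9]#[N+:7][S-:4].C[C:6](C=O)=[CH2:2]>>COC(=O)C[C:9]1=[N:7][S:4][C@:6](C)(C=O)[CH2:2]1`

One class holds both reactions shown: taken from left to right as drawn, either one is a 1,3-dipolar cycloaddition of a nitrile sulfide to an alkene.

Both reactions have the same alkene on the left-hand side: C2 is its terminal methylene carbon, joined by a double bond to C6, and C6 bears a methyl group and a formyl group. The other molecule on the left-hand side of each reaction is a nitrile sulfide, an open chain of the atoms C9, N7 and S4, with a triple bond between C9 and N7, a formal positive charge on N7 and a formal negative charge on S4. The right-hand side of each reaction is a single molecule that holds a five-membered ring of S4, N7, C9, C2 and C6 and carries no formal charges. The new bonds are C9-C2 and S4-C6. C9-N7 is a double bond on the right-hand side, and C2-C6 drops to a single bond. One group separates the two reactions: the propyl member has a propyl group on C9, the (methoxycarbonyl)methyl member a (methoxycarbonyl)methyl group. On the left-hand side this group sits on the chain end opposite S4; on the right-hand side it sits on the ring atom C9. On each side, that is an atom whose bonds change.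

The structures of reactants and products were optimised once, in the gas phase, and both media use them; neither the kind of energy nor the level changes: each number is an electronic reaction energy at B3LYP-D3(BJ)/def2-SVP; a difference of 1.0 kcal/mol or less is too close to call; above that, the lower reaction energy is the more negative or less positive one; either member's reaction energy is a difference between the separate, relaxed molecules of the two sides: right-hand side less left-hand side.

The reaction energies in the gas phase are -42.0 kcal/mol (the propyl member) and -45.6 kcal/mol (the (methoxycarbonyl)methyl member); the (methoxycarbonyl)methyl member's reaction energy is the lower of the two, by 3.6 kcal/mol.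

The propyl member has a reaction energy of -40.1 kcal/mol in a conductor-like polarizable continuum model of toluene, the (methoxycarbonyl)methyl member one of -43.5 kcal/mol; the two differ by 3.4 kcal/mol, with the (methoxycarbonyl)methyl member the lower.

Subtracting the propyl member's reaction energy from the (methoxycarbonyl)methyl member's gives the energy of a formal exchange: the (methoxycarbonyl)methyl member's reaction forwards, the propyl member's backwards.

As the medium changes, the propyl member's reaction energy shifts by +1.9 kcal/mol, the (methoxycarbonyl)methyl member's by +2.1 kcal/mol; with its sign, the difference is -3.6 kcal/mol before and -3.4 kcal/mol after the change, 0.2 kcal/mol apart.

In this class, where 1,131 pairs of 621 reactions are counted, a pair's difference changes by a median of 0.4 kcal/mol, against 1.4 kcal/mol for a reaction energy alone, both as sizes; in eight pairs out of ten the change is 0.8 kcal/mol or less; 879 pairs can be ranked in the gas phase, and in the conductor-like model of toluene the ranking is unchanged in 854, reversed in 1 and lost, as too close, in 24; this pair is part of that count.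

If the pair is a new one of this class, take the difference as it stands in the gas phase and use that value in the conductor-like model of toluene: eight pairs out of ten stay within 0.8 kcal/mol; in 854 of the 879 ranked pairs the lower member stays the same; one reaction energy alone shifts by 1.4 kcal/mol in the median, at least double the 0.4 kcal/mol of a difference; what is measured is the change of medium, not the error of the continuum model.

Carried over unchanged, this pair's difference would be off by 0.2 kcal/mol, within the 0.8 kcal/mol allowed; in the gas phase as in the conductor-like model of toluene, the lower reaction energy belongs to the (methoxycarbonyl)methyl member.

How often such an estimate holds was counted on some computed cases of the class; for further cases it may hold less often.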